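`CC(=O)OC[C:9](=[O:4])[CH:1]=[C:5]=[O:3].[CH:10]#[CH:8]>>CC(=O)OC[c:9]1[o:4][cH:10][cH:8][c:5](=[O:3])[cH:1]1`

`Clc1cccc([C:9]([CH:1]=[C:5]=[O:3])=[O:4])c1.[CH:10]#[CH:8]>>Clc1cccc(-[c:9]2[cH:1][c:5](=[O:3])[cH:8][cH:10][o:4]2)c1`

As drawn, from left to right, either reaction is a [4+2] cycloaddition of an alpha-oxoketene with an alkyne to a 4H-pyran-4-one.

One change between the two drawings: C9 carries an acetoxymethyl group in the acetoxymethyl member and a 3-chlorophenyl group in the 3-chlorophenyl member. The first joins C9 through its methylene carbon, the second through a ring carbon. Rest of the ketene partner, both members: C9 is a ketone carbon with O4 on it, C1 is a CH bonded to C9 and double-bonded to C5, and C5 is the ketene carbon, double-bonded to O3. The other partner is the bare alkyne, C10 triple-bonded to C8.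

Both reactions, as drawn: two bonds form, O4-C10 and C5-C8, and none breaks. O4-C9 drops to a single bond, C1-C5 drops to a single bond, C9-C1 rises to a double bond, and C10-C8 ends up as a double bond.

Note on position: the changed group stands on C9. C9 forms neither new bond itself, but it is directly bonded to O4, one end of O4-C10.

Products: the ring runs O4, C10, C8, C5, C1, C9 and back to O4, with O3 as the carbonyl oxygen on C5. That new ring is six-membered, with one oxygen in it. Each product keeps its member's group on C9.

One set of geometries, from B3LYP-D3(BJ)/def2-SVP, serves both levels; either member's barrier starts from the separated molecules; two barriers that lie 1.0 kcal/mol or less apart count as too close to call; electronic energy and the gas phase apply to every barrier here.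

The acetoxymethyl member's barrier stands at 15.9 kcal/mol and the 3-chlorophenyl member's at 14.6 kcal/mol at B3LYP-D3(BJ)/def2-SVP, a gap of 1.3 kcal/mol with the 3-chlorophenyl member as the lower.

At ωB97M-V/def2-TZVP, the acetoxymethyl member has a barrier of 22.5 kcal/mol and the 3-chlorophenyl member one of 22.5 kcal/mol; to the tenth there is no gap: too close to call.

With the change of level the acetoxymethyl member's barrier moves by +6.6 kcal/mol and the 3-chlorophenyl member's by +7.9 kcal/mol; with its sign, as the 3-chlorophenyl member's barrier less the acetoxymethyl member's, the gap reads -1.3 kcal/mol and then 0.0 kcal/mol: a move of 1.3 kcal/mol.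

For the 299 pairs counted in this class, which 216 reactions make up, the median size of a barrier's move is 7.6 kcal/mol, that of a gap's move 0.5 kcal/mol; 0.9 kcal/mol or less is the move of eight gaps in ten; of the 196 pairs whose gap is called at B3LYP-D3(BJ)/def2-SVP, the order at ωB97M-V/def2-TZVP is the same in 168, the reverse in none and too close to call in 28; this pair is one of those counted.

Turning to a further pair of the class, the gap at ωB97M-V/def2-TZVP is usually found within 0.9 kcal/mol of the gap at B3LYP-D3(BJ)/def2-SVP; a barrier by itself moves by 7.6 kcal/mol in the median, at least twice as far as a gap (0.5 kcal/mol); these numbers leave aside how near either level comes to the truth.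

This pair's own move of the gap, 1.3 kcal/mol, lies beyond the 0.9 kcal/mol that covers eight cases of ten; the pair's order, called at B3LYP-D3(BJ)/def2-SVP, comes too close to call at ωB97M-V/def2-TZVP.

How often such an estimate holds was counted on some computed cases of the class; for further cases it may hold less often.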